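Start at the far end of `[H]/N=C(/N)NC(=O)c1c[n:4][n:5](-[c:1]2[cH:6]ccc3[nH]c(=O)c[cH:2][c:7]32)[c:8]1[CH2:3]CCC`, molecule A. A carbon carrying three nitrogens is joined through one of them to a carbonyl group, and that carbonyl sits on a five-membered aromatic ring holding the adjacent nitrogens N4 and N5. From N5 the bond N5-C1 leaves for a fused pair of six-membered rings: one is a benzene ring, the other holds a carbonyl group and a nitrogen carrying hydrogen.

Now walk `CC(C)(O)c1[nH]c2cc[n:11][c:16](-[c:14]3[cH:15]ccc[c:17]3CO)[c:10]2[cH:13]1`, molecule B, the same way. A carbon with two methyl groups and a hydroxyl group sits on a five-membered ring whose nitrogen carries hydrogen, and that ring is fused to a six-membered ring holding N11. From C16, next to N11, the bond C16-C14 leaves for a benzene ring with a hydroxymethyl group.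

What happens to each of them? In each the step is a rotation around the bond that joins two aromatic rings, through the plane. Each axis has the same four kinds of neighbour. What differs there? In molecule A the axis starts on a ring nitrogen of a five-membered ring, in molecule B on a carbon of a six-membered ring, and the neighbours are seated differently on the two rings. The structures and energies stem from OrbMol v2, which is a neural network potential.

Which atoms guard the first axis? Of the four atoms beside the axis of molecule A, C8 bears a methylene carbon, N4 is bare, C7 belongs to a fused ring and C6 bears a hydrogen. In the flat form of molecule A C8 lines up with C6, and N4 with C7. How far does the turn go? The twist of one ring against the other of molecule A moves from about 70° through 4° in the transition structure to about 70°. At the transition state the torsion angle C8-N5-C1-C7 of molecule A comes to -176°. At the transition state, where C8 of molecule A meets C6, H3···H6 is down to 1.83 Å. Where N4 of molecule A passes C7, the nearest approach is N4···H2 at 2.06 Å. N5-C1 of molecule A is 1.43 Å before the turn, 1.44 Å at the transition state and 1.43 Å after the turn. The angle N5-C1-C6 of molecule A moves from 119° through 118° at the saddle to 119°. The scale is gas-phase electronic energy, from the starting form. The climb ends at a saddle point 13.1 kcal/mol above the start for molecule A. A single starting conformer stands behind each barrier. End minus start of molecule A comes to 0.5 kcal/mol, and the two count as level. The potential approximates ωB97M-V in def2-TZVPD.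

Now you take the second axis. Around C16-C14 of molecule B, C10 belongs to a fused ring, N11 is bare, C17 bears a methylene carbon and C15 bears a hydrogen. In the flat form of molecule B C10 lines up with C15, and N11 with C17. Before the turn the angle between the two ring planes of molecule B is about 50°, at the saddle point 1°, after the turn about 45°. Where C10 of molecule B passes C15, the nearest approach is H13···H15 at 1.76 Å. Here you reach a saddle point 8.0 kcal/mol above the start for molecule B. The end of molecule B lies 3.5 kcal/mol above the start. One saddle point was computed in each molecule, and more may exist. How do the two climbs compare? Molecule B passes over a barrier 5.1 kcal/mol lower than that of molecule A. Does that gap belong to the axis alone? The molecules differ in more than the groups next to the axis.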